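`CCC[N+:1]([BH-:5](C)C)=[C:8](C)C`

Two methyl groups and one hydrogen, H5, sit on the boron atom B5 in the reactant of `CCC[N+:1]([BH-:5](C)C)=[C:8](C)C>>CCC[N:1]([B:5](C)C)[CH:8](C)C`, and the fourth bond at B5 runs to the nitrogen atom N1. Besides B5, N1 carries a propyl group and is joined by a double bond to the carbon atom C8, which bears two methyl groups and no hydrogen. The reactant is the adduct of dimethylborane and the imine of acetone with a propyl group on nitrogen; as drawn, N1 has a formal positive charge and B5 a formal negative charge. B5 and C8 are both bonded to N1, and H5 and C8 stand at the ends of a chain of four atoms that runs through B5 and N1. In the reaction H5 moves along this chain from boron to carbon: the B5-H5 bond breaks, the H5-C8 bond forms, and C8-N1 drops to a single bond. The product is a neutral aminoborane, in which C8 is a saturated carbon that now bears the former H5, and B5 now has three bonds.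

A card (a summary in numbers, counted over reactions of one class) of this reaction's class rests on 57 reactions that we have computed ourselves; each is, as drawn, a hydride shift from boron to carbon in the Lewis adduct of a borane and an imine; they all start from the adduct of borane, dimethylborane, or another borane with a hydrogen on boron, and the N-methylimine of cyclobutanone, an imine of formaldehyde, an imine of acetone, or an N-methyl ketimine with two identical carbon groups on the imine carbon, and have their barrier counted from that adduct, not from the free reactants. Electronic energies throughout, at ωB97M-V/def2-TZVP//B3LYP-D3(BJ)/def2-SVP in the gas phase; barriers are measured from the minimum at the reactant end of the path. The card's barriers: median 25.1 kcal/mol; eight in ten from 20.9 kcal/mol to 28.8 kcal/mol. Tried on its own members, each left out in turn, the median of the others misses the calculated barrier by 2.6 kcal/mol on the mean; 49% of these estimates lie within two kcal/mol. Left out in its turn, this reaction is given 25.1 kcal/mol. This reaction's own calculation finds a barrier of 22.9 kcal/mol. Held against the range that eight in ten of the card's barriers fill, this barrier lies inside it. By 2.2 kcal/mol the estimate is too high: a miss about as large as the card's mean error, 2.6 kcal/mol. At the saddle point, for H5-C8 the card's middle eight tenths run from 1.88 Å to 1.99 Å, the card's estimate is 1.93 Å, the calculated length 1.89 Å; for B5-H5 the card's middle eight tenths run from 1.25 Å to 1.27 Å, the card's estimate is 1.26 Å, the calculated length 1.27 Å.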